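I begin with the reaction as drawn: `CC(N(C(=O)/[CH:7]=[CH:3]/C=C(\C)CC/C=C(\C)C=O)C(C)C)C.[cH:8]1[cH:2][cH:9]o[cH:6]1>>C(=O)/C(=C/CC/C(=C/[C@H:3]1[C@@H:6]2O[C@@H:9]([CH:2]=[CH:8]2)[C@@H:7]1C(N(C(C)C)C(C)C)=O)C)C`. The forecaster was shown the structures, the changing bonds, the method and what was asked, but no number. The forecaster thought of the furan as a poor diene because the ring would have to give up its aromatic stabilisation. It reasoned that the amide was a weak acceptor because nitrogen would donate into its carbonyl. It judged the alkene to be only moderately activated. It argued that the alkenyl group on C3 and the amide on C7 would hinder approach at both ends. It thought that conjugation through the substrate would be partly lost at the transition state. The forecaster concluded with one figure for the barrier.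

The two forming bonds got their own reasoning. The forecaster reasoned that the amide would polarise the alkene. It thought that C3 would be the more electrophilic end because it stood beta to the carbonyl. It expected that end to bond to C6. It thought that the alkenyl group on C3 would offset part of this polarisation. The forecaster concluded that a weak acceptor would give only a modest difference between the two bonds. It expected C3-C6 to be the shorter bond and C7-C9 the longer one. The forecaster guessed a length for each.

Now I read the drawing myself. C3 and C7 are the two alkene carbons. The amide stands on C7. C6 and C9 are the furan carbons bonded to oxygen. In the product, C3-C6 and C7-C9 are new bonds, oxygen bridges C6 and C9, the bonds C3-C7, C6-C8 and C2-C9 have become single, and C8 and C2 share a double bond.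

I am ready for the calculation. Read left to right, the step is a Diels-Alder reaction. The source of energies and coordinates is OrbMol v2, which is a neural network potential. The potential approximates ωB97M-V/def2-TZVPD. Geometries and energies both carry a correction from a small network trained on related steps at the potential's target DFT level. Counting starts at the two partners' complex, with gas-phase electronic energy.

I settle the height of the barrier now. The calculation shows a 28.1 kcal/mol barrier. The blind guess of 25.0 kcal/mol for the barrier lies 3.1 kcal/mol under the calculated value. For the reaction as a whole I note an energy change of -3.7 kcal/mol, between the minima at either end. The barrier is counted from a single arrangement and conformer of the partners, and a lower one is not ruled out.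

Now the geometry. I take the product side. There I read a C3-C6 distance of 1.56 Å at the product end and a C7-C9 distance of 1.57 Å at the product end. GFN2-xTB provided the Wiberg bond orders and the charges. I move to the saddle point. The two new bonds show a C3-C6 bond order of 0.38 at the transition state and a C7-C9 bond order of 0.37. The bond between the alkene carbons shows a C3-C7 bond order of 1.39. Around the furan ring I read a C6-C8 bond order of 1.29, a C8-C2 bond order of 1.56 and a C2-C9 bond order of 1.30.

One question remains: the distances in that same picture. C3-C6 at the transition state, 2.07 Å, is shorter than C7-C9, 2.13 Å. The blind guess of 2.12 Å for C3-C6 at the saddle is 0.05 Å longer than the calculated value. The forecast of 2.28 Å for C7-C9 is 0.15 Å longer than the calculated value. The carbonyl group on the alkene lies away from the diene (exo), and the other approach is not told here.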